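`C1[C@@H]2O[C@@H]3[C@H:4]([O:7]1)[C@H:8]23`

Start with what sits on the reacting atoms: C4 carries H4 and the ring oxygen O7, and its neighbour C8 carries one hydrogen of its own: `C1[C@@H]2O[C@@H]3[C@H:4]([O:7]1)[C@H:8]23>>C1[C@@H]2O[C@H]([C-:4]=[O+:7]1)[CH2:8]2`.

The steps classed with this one are steps that start from one molecule, taken from two public data sets and computed anew; they share one pattern of bonds with it: a carbon-hydrogen bond forms, a carbon-carbon bond breaks, a carbon-hydrogen bond breaks and a carbon-oxygen single bond becomes a double bond. The class takes in which changing bonds share an atom and leaves out all else in a structure; in size the members go up to 10 non-hydrogen atoms.

What is the reactant? It is a tricyclic molecule of five carbons and two oxygens, and every atom outside the ring skeleton is hydrogen. C4 and C8 are bonded to each other and share a three-membered ring with a third carbon, which also bears a bridging oxygen. That bridging oxygen closes a four-membered ring through the third carbon, C8 and a fourth carbon. O7 links C4 to a methylene group, giving a five-membered ring of O7, C4, C8, the fourth carbon and the methylene carbon.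

Which bonds change? C4-H4 breaks and C8-H4 forms. C4-C8 breaks in the same step, and O7-C4 rises to a double bond.

What is new in the product? A six-membered ring of O7, C4, the third carbon, C8, the fourth carbon and the methylene carbon stands in place of the three-membered and five-membered rings. C4 has two neighbours, O7 and the third carbon, and a formal negative charge. O7 has a formal positive charge, and C8 bears the former H4 beside its own hydrogen.

In this class one molecule passes through the saddle point; its barriers here are measured from the minimum at the reactant end of the path, at B3LYP-D3(BJ)/def2-SVP, gas phase, on that level's own geometries and harmonic frequencies. At absolute zero the vibrations still hold energy, the zero-point energy; its change up to the saddle point corrects the electronic barrier. This step has an electronic barrier of 61.1 kcal/mol; with zero-point energy it stands at 57.6 kcal/mol: a correction of -3.5 kcal/mol. 199 steps counted for the class: a median correction of -4.3 kcal/mol, four in five between -5.3 kcal/mol and -3.2 kcal/mol; this step's correction lies inside that range. To estimate a further step of this class, take 4.3 kcal/mol off its electronic barrier and expect to be within 1.1 kcal/mol, as for at least four in five counted steps. Checked on this step itself: 56.8 kcal/mol from the rule, 57.6 kcal/mol from the calculation, a distance of 0.8 kcal/mol, inside the margin.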